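`FC(F)(F)[C:7]#[N+:5][S-:6].C[C:2]1=[CH:1]CCCC1=O`

Two substituents frame this case: a trifluoromethyl group stands on C7 of the one partner, and a methyl group stands on C2 of the other, next to the ring carbonyl. The reaction is drawn as `FC(F)(F)[C:7]#[N+:5][S-:6].C[C:2]1=[CH:1]CCCC1=O>>C[C@@:2]12C(=O)CCC[C@@H:1]1[C:7](C(F)(F)F)=[N:5][S:6]2`. Read from the left, `FC(F)(F)[C:7]#[N+:5][S-:6]` is a chain of three reacting atoms: C7 is triply bonded to N5, which bears a formal positive charge, and N5 is singly bonded to S6, which bears a formal negative charge. The two ends of that chain are C7 and S6. The partner `C[C:2]1=[CH:1]CCCC1=O` is a six-membered ring ketone. Its carbon-carbon double bond is C1-C2: C2 carries the methyl group and is bonded directly to the carbonyl carbon, while C1 carries one hydrogen and is bonded to a ring methylene.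

The product `C[C@@:2]12C(=O)CCC[C@@H:1]1[C:7](C(F)(F)F)=[N:5][S:6]2` shows what the step does to these atoms. C7 is now bonded to C1, and S6 is bonded to C2, so the sulfur end of the chain sits on the methyl-bearing carbon and the carbon end on the hydrogen-bearing one. Two bonds form, C7-C1 and S6-C2. C1-C2 drops to a single bond. C7-N5 is drawn double in the product, with the trifluoromethyl group still on C7, and N5 remains bonded to S6. A new ring of five atoms, C1, C2, S6, N5 and C7, is thus fused to the six-membered ring along C1-C2, and the product is drawn with no formal charges. C2 ends up with four non-hydrogen neighbours: the methyl carbon, the carbonyl carbon, C1 and S6. What barrier separates these structures?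

Energies are electronic, at B3LYP-D3(BJ)/def2-SVP; the barrier is counted from the complex of the two partners; each number in a solvent rests on single points at the gas-phase geometries and is set against the gas phase; 0.5 kcal/mol or less counts as about the same. The calculation finds a barrier of 6.5 kcal/mol in the gas phase for this step. In acetonitrile the conductor-like model raises the barrier by 0.5 kcal/mol and SMD raises it by 0.8 kcal/mol: the first counts as about the same as in the gas phase. In toluene the conductor-like model raises the barrier by 0.2 kcal/mol and SMD raises it by 0.9 kcal/mol: the first counts as about the same as in the gas phase. In the conductor-like model the barrier comes out about the same in acetonitrile and in toluene: 0.3 kcal/mol apart. The charges are IAO charges. The labelled atoms are C7, N5 and S6 of the one partner and C1 and C2 of the other, and at them C7-C1 and S6-C2 form, C1-C2 drops to a single bond and C7-N5 goes from triple to double as drawn. At the transition state the labelled atoms bear 0.13 e more charge, signs aside, than at the reactant end of the path. Of every 100 steps computed alike whose labelled atoms bear over 0.10 e more charge, signs aside, at the transition state, acetonitrile in the conductor-like model lowers the barrier in 64, leaves it about the same in 20 and raises it in 16: this step is one of the 20 with about the same barrier; in SMD acetonitrile raises this step's barrier.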